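`COC(=O)C[C:4]#[N+:3][S-:5].c1cc([C:8]#[CH:6])co1>>COC(=O)C[c:4]1[n:3][s:5][cH:6][c:8]1-c1ccoc1`

`COC(=O)C[C:4]#[N+:3][S-:5].FC(F)(F)[C:8]#[CH:6]>>COC(=O)C[c:4]1[n:3][s:5][cH:6][c:8]1C(F)(F)F`

The two reactions shown share their class: either one, taken from left to right as drawn, is a 1,3-dipolar cycloaddition of a nitrile sulfide to an alkyne.

Both the 3-furyl member and the trifluoromethyl member have the same nitrile sulfide on the left-hand side, `COC(=O)C[C:4]#[N+:3][S-:5]`, and form the same new bonds. In this molecule a methylene group carrying the ester group stands on C4, C4 is triply bonded to N3, and N3 is bonded to S5, with a formal positive charge on N3 and a formal negative charge on S5. The other molecule on the left-hand side of the 3-furyl member is `[CH:6]#[C:8]c1ccoc1`, that of the trifluoromethyl member `[CH:6]#[C:8]C(F)(F)F`; each is an alkyne with a triple bond between C8 and C6, and C6 carries a hydrogen atom. The right-hand side of each member is a single molecule, `COC(=O)C[c:4]1[n:3][s:5][cH:6][c:8]1-c1ccoc1` for the 3-furyl member and `COC(=O)C[c:4]1[n:3][s:5][cH:6][c:8]1C(F)(F)F` for the trifluoromethyl member. Two bonds form in both: C4-C8 and S5-C6. They close a five-membered ring running through C4, N3, S5, C6 and C8. The triple bonds C4-N3 and C8-C6 are gone, and these atom pairs stay linked by ring bonds. The formal charges on N3 and S5 are gone as well. The one group that is changed is the substituent on C8, a 3-furyl group or a trifluoromethyl group. On each side it sits directly on C8, an atom whose bonds change: on the left-hand side on the alkyne carbon, on the right-hand side on the ring carbon bonded to C4 and C6.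

The reaction energies compared are electronic ones, from the single level B3LYP-D3(BJ)/def2-SVP; structures are not part of the comparison: reactants and products are the gas-phase ones in both media; lower means more negative or less positive, and a lower member is named only where the two differ by more than 1.0 kcal/mol; for both members the reaction energy is taken between the separate, relaxed molecules of the two sides, right-hand side less left-hand side. The reaction energies in the gas phase are -84.0 kcal/mol (the 3-furyl member) and -90.5 kcal/mol (the trifluoromethyl member); the difference comes to 6.5 kcal/mol, and the lower value belongs to the trifluoromethyl member. The 3-furyl member's reaction energy in a conductor-like polarizable continuum model of toluene amounts to -80.8 kcal/mol, the trifluoromethyl member's to -88.1 kcal/mol: a difference of 7.3 kcal/mol, and the trifluoromethyl member lies lower. The difference, the trifluoromethyl member's reaction energy less the 3-furyl member's, is what a formal exchange would cost or give: the trifluoromethyl member's reaction forwards together with the 3-furyl member's backwards. As the medium changes, the 3-furyl member's reaction energy shifts by +3.2 kcal/mol, the trifluoromethyl member's by +2.4 kcal/mol: the difference goes from -6.5 kcal/mol to -7.3 kcal/mol, a change of 0.8 kcal/mol. The count for this class covers 363 pairs built from 281 reactions: the median shift of a reaction energy is 1.8 kcal/mol in size, the median change of a difference 0.2 kcal/mol; eight in ten differences change by 0.6 kcal/mol or less; 186 pairs can be ranked in the gas phase, and in the conductor-like model of toluene the ranking is unchanged in 176, reversed in none and lost, as too close, in 10; this pair is part of that count. If the pair is a new one of this class, carry the difference in the gas phase over unchanged; eight times out of ten the difference in the conductor-like model of toluene lies within 0.6 kcal/mol of that; the ranking is kept in 176 of 186 ranked pairs; single reaction energies are shifted at least twice as much, 1.8 kcal/mol against 0.2 kcal/mol in the median; what is measured is the change of medium, not the error of the continuum model. This pair's own difference changes by 0.8 kcal/mol between the two settings, outside the rule's 0.6 kcal/mol; the ranking is the same both times: the trifluoromethyl member lies lower in the gas phase and in the conductor-like model of toluene.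

How often such an estimate holds was counted on some computed cases of the class; for further cases it may hold less often.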